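`C[C:1](=[CH2:2])[C:9](F)=[CH2:8].[CH2:4]=[O:6]`

Student: If a paper quotes a barrier for this ring closure, how does that number depend on the level named beside it?

Tutor: Begin with the bonds, C8-C4 and C2-O6. The diene `C[C:1](=[CH2:2])[C:9](F)=[CH2:8]` carries a methyl group on C1 and a fluorine on C9, and its two methylene ends are C2 and C8. The other molecule is `[CH2:4]=[O:6]`, with carbon C4 and oxygen O6. In the product `C[C:1]1=[C:9](F)[CH2:8][CH2:4][O:6][CH2:2]1` there are two new bonds: C8-C4 forms, and C2-O6 forms. No bond is broken outright. C8-C9 drops to a single bond, C1-C2 drops to a single bond, and C4-O6 drops to a single bond, while C9-C1 rises to a double bond. The product as drawn is a six-membered ring with one oxygen in it, and the methyl group and the fluorine stand on the two carbons of its double bond.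

The saddle point and the minima on both sides were optimised at B3LYP-D3(BJ)/def2-SVP in the gas phase. Every other level is a single point on those structures. A word on convention before any energy: unless something else is named, an energy here is an electronic energy at B3LYP-D3(BJ)/def2-SVP in the gas phase, and a barrier is counted from the separated molecules.

What is open, then? How high is the barrier at the geometry's own level? What does each of the other levels do to it, and by how much?

Take the shifts, starting with the level that keeps the name of the geometry's own and changes only the basis set: set against B3LYP-D3(BJ)/def2-SVP, B3LYP-D3(BJ)/def2-TZVP//B3LYP-D3(BJ)/def2-SVP raises the barrier, counted from the separated molecules, by 2.9 kcal/mol, both in electronic energy in the gas phase. Next come the two levels of the second family. Set against B3LYP-D3(BJ)/def2-SVP, M06-2X/6-31G(d)//B3LYP-D3(BJ)/def2-SVP raises the barrier, counted from the separated molecules, by 2.7 kcal/mol, both in electronic energy in the gas phase. Set against B3LYP-D3(BJ)/def2-SVP, M06-2X/6-311+G(d,p)//B3LYP-D3(BJ)/def2-SVP raises the barrier, counted from the separated molecules, by 5.1 kcal/mol, both in electronic energy in the gas phase. The third family again has two levels. Set against B3LYP-D3(BJ)/def2-SVP, ωB97X-D/6-311+G(d,p)//B3LYP-D3(BJ)/def2-SVP raises the barrier, counted from the separated molecules, by 4.9 kcal/mol, both in electronic energy in the gas phase. Set against B3LYP-D3(BJ)/def2-SVP, ωB97X-D/def2-TZVP//B3LYP-D3(BJ)/def2-SVP raises the barrier, counted from the separated molecules, by 5.8 kcal/mol, both in electronic energy in the gas phase.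

Now the barriers themselves. Keep in mind what they describe: the approach of C4 to C8 and of O6 to C2 in this one step. For this saddle point, with the saddle point and the minima on both sides kept as optimised at B3LYP-D3(BJ)/def2-SVP, the barrier in electronic energy above the separated molecules in the gas phase comes to 16.6 kcal/mol at B3LYP-D3(BJ)/def2-SVP, 19.5 kcal/mol at B3LYP-D3(BJ)/def2-TZVP, 21.8 kcal/mol at M06-2X/6-311+G(d,p), 19.3 kcal/mol at M06-2X/6-31G(d), 21.6 kcal/mol at ωB97X-D/6-311+G(d,p) and 22.4 kcal/mol at ωB97X-D/def2-TZVP.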